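The reaction `C[CH2:7][OH:4].COC(=O)C[C@H](C)[CH:8]=[O:2]>>C[CH:7]=[O:4].COC(=O)C[C@H](C)[CH2:8][OH:2]` brings an alcohol and an aldehyde together. In ethanol, C7 carries a methyl group, the hydroxyl oxygen O4 with its hydrogen H4, and the hydrogen H7. In the other partner, C8 is the aldehyde carbon, double-bonded to O2 and joined to a carbon that bears a methyl group and a methylene link to the methyl ester group. As drawn, from left to right, this step is an uncatalysed transfer of two hydrogens from an alcohol to a carbonyl group. Two bonds form, H7-C8 and H4-O2, and two break, H7-C7 and O4-H4; C7-O4 rises to a double bond and C8-O2 drops to a single bond.

The forecaster pictured H7 moving between the two carbons as a hydride-like atom and H4 moving between the two oxygens as a proton. With no metal or acid present, the partners would have to organize themselves. The forecaster reasoned that the bridge of H7 between C7 and C8 would be strongly polarized with poor orbital overlap. The forecaster expected the alcohol to give up much of O4-H4 before H7-C8 is well formed. It concluded that these costs would set the barrier. For the reaction energy, the forecaster reasoned that two simple aliphatic aldehydes would make the swap close to thermoneutral. It thought the substituted carbon next to C8 would stabilize that carbonyl slightly more than the methyl group would stabilize acetaldehyde. Reducing it while oxidizing ethanol should therefore cost a trifle, so the step was expected to be very slightly uphill.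

The barrier itself comes next. Unless the sentence names something else, read every energy as electronic energy at ωB97M-V/def2-TZVP on geometries from B3LYP-D3(BJ)/def2-SVP in the gas phase and every barrier as measured from the separated molecules. The calculation gives a 29.0 kcal/mol barrier above the separated molecules, in electronic energy at ωB97M-V/def2-TZVP//B3LYP-D3(BJ)/def2-SVP in the gas phase. The blind forecast of 43.0 kcal/mol for the barrier in electronic energy above the separated molecules at ωB97M-V/def2-TZVP//B3LYP-D3(BJ)/def2-SVP in the gas phase lies 14.0 kcal/mol over the calculated value. The count can also start at the complex that the two partners form. There the climb comes out as a 35.5 kcal/mol barrier above the complex of the two partners, in electronic energy at ωB97M-V/def2-TZVP//B3LYP-D3(BJ)/def2-SVP in the gas phase.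

The same geometries can be taken to other levels of theory. On the geometries optimised at B3LYP-D3(BJ)/def2-SVP, the saddle point's and those of the minima on both sides, the barrier in electronic energy above the separated molecules in the gas phase comes to 19.9 kcal/mol at B3LYP-D3(BJ)/def2-SVP, 27.7 kcal/mol at M06-2X/def2-TZVP, 17.9 kcal/mol at PBE0-D3(BJ)/def2-SVP and 29.0 kcal/mol at ωB97M-V/def2-TZVP. Two shifts can be read from the geometry's own level. Set against B3LYP-D3(BJ)/def2-SVP, M06-2X/def2-TZVP//B3LYP-D3(BJ)/def2-SVP raises the barrier, counted from the separated molecules, by 7.8 kcal/mol; both barriers are in electronic energy in the gas phase. Set against B3LYP-D3(BJ)/def2-SVP, PBE0-D3(BJ)/def2-SVP//B3LYP-D3(BJ)/def2-SVP lowers the barrier, counted from the separated molecules, by 2.0 kcal/mol; both barriers are in electronic energy in the gas phase. The medium can be changed as well. At B3LYP-D3(BJ)/def2-SVP, in electronic energy, a conductor-like polarizable continuum model of toluene in place of the gas phase raises the barrier, counted from the separated molecules, by 1.5 kcal/mol; at B3LYP-D3(BJ)/def2-SVP, in electronic energy, the SMD (solvation model based on density) continuum model of toluene in place of the gas phase raises the barrier, counted from the separated molecules, by 1.3 kcal/mol. At B3LYP-D3(BJ)/def2-SVP, in electronic energy, a conductor-like polarizable continuum model of acetonitrile in place of the gas phase raises the barrier, counted from the separated molecules, by 2.7 kcal/mol; at B3LYP-D3(BJ)/def2-SVP, in electronic energy, the SMD (solvation model based on density) continuum model of acetonitrile in place of the gas phase raises the barrier, counted from the separated molecules, by 2.0 kcal/mol.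

The path closes with a 1.9 kcal/mol reaction energy between the minima at the two ends of the path, in electronic energy at ωB97M-V/def2-TZVP//B3LYP-D3(BJ)/def2-SVP in the gas phase. Its companion figure is a 2.7 kcal/mol reaction energy between the minima at the two ends of the path, in electronic energy at B3LYP-D3(BJ)/def2-SVP in the gas phase. The calculation also reports a -2.0 kcal/mol reaction energy between the separate, relaxed molecules of the two sides, in electronic energy at ωB97M-V/def2-TZVP//B3LYP-D3(BJ)/def2-SVP in the gas phase. The blind forecast of 1.0 kcal/mol for the reaction energy in electronic energy between the separate, relaxed molecules of the two sides at ωB97M-V/def2-TZVP//B3LYP-D3(BJ)/def2-SVP in the gas phase lies 3.0 kcal/mol over the calculated value.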